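`CN(C)[C:5](=[S:1])[O:8][CH2:3]/[CH:9]=[CH:7]/c1ccc(Cl)cc1`

What exactly is meant by "the barrier" of this step, when several numbers can be quoted for one saddle point?

Let us start with the ring of six atoms in which the bonds change, S1, C5, O8, C3, C9 and C7, and with the reaction as drawn: `CN(C)[C:5](=[S:1])[O:8][CH2:3]/[CH:9]=[CH:7]/c1ccc(Cl)cc1>>CN(C)[C:5]([S:1][C@H:7](c1ccc(Cl)cc1)[CH:9]=[CH2:3])=[O:8]`. On the left, S1 is double-bonded to C5, and C5 also carries O8 and the dimethylamino group. O8 is joined to C3, C3 to C9, and C9 is double-bonded to C7, the carbon that bears the chlorine-substituted benzene ring. Reading across to the right, S1-C7 forms and O8-C3 breaks. C5-O8 rises to a double bond and S1-C5 drops to a single bond. C3-C9 rises to a double bond and C9-C7 drops to a single bond. The step drawn here, read from left to right, is a [3,3] rearrangement of an O-allylic thiono compound to the S-allylic thiolo compound, drawn as one step. At the saddle point, the six atoms lie in a chair.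

So two questions are open. How high does that saddle point stand in each kind of energy? And from where is the height counted?

Here the level is ωB97M-V/def2-TZVP//B3LYP-D3(BJ)/def2-SVP in the gas phase, energies are told in electronic energy and a barrier is measured from the reactant at its lowest located minimum, save where something else is named. The calculation places the saddle point at a barrier of 32.6 kcal/mol above the reactant at its lowest located minimum, in electronic energy at ωB97M-V/def2-TZVP//B3LYP-D3(BJ)/def2-SVP in the gas phase. Now take the kinds of energy one at a time. With the zero-point term included, the step shows a barrier of 30.7 kcal/mol above the reactant at its lowest located minimum, in electronic energy with zero-point energy at ωB97M-V/def2-TZVP//B3LYP-D3(BJ)/def2-SVP in the gas phase. The enthalpy of activation is the difference in enthalpy between the saddle point and the reactant. For this step, the next entry is a barrier of 30.5 kcal/mol above the reactant at its lowest located minimum, in enthalpy at ωB97M-V/def2-TZVP//B3LYP-D3(BJ)/def2-SVP in the gas phase. Moving on to free energy, we meet a barrier of 31.5 kcal/mol above the reactant at its lowest located minimum, in free energy (harmonic, 1 atm) at ωB97M-V/def2-TZVP//B3LYP-D3(BJ)/def2-SVP in the gas phase. A second treatment of the low modes brings a barrier of 31.2 kcal/mol above the reactant at its lowest located minimum, in free energy (low modes after Grimme, 1 atm) at ωB97M-V/def2-TZVP//B3LYP-D3(BJ)/def2-SVP in the gas phase. The standard state is the remaining choice. For the harmonic treatment, that choice brings a barrier of 31.5 kcal/mol above the reactant at its lowest located minimum, in free energy (harmonic, 1 M) at ωB97M-V/def2-TZVP//B3LYP-D3(BJ)/def2-SVP in the gas phase. For the other treatment, it brings a barrier of 31.2 kcal/mol above the reactant at its lowest located minimum, in free energy (low modes after Grimme, 1 M) at ωB97M-V/def2-TZVP//B3LYP-D3(BJ)/def2-SVP in the gas phase.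

What about the starting point of the count? The reactant end of the path is a starting point of its own, and from it the step has a barrier of 32.6 kcal/mol above the minimum at the reactant end of the path, in electronic energy at ωB97M-V/def2-TZVP//B3LYP-D3(BJ)/def2-SVP in the gas phase.

Where does the step lead? The path ends with a reaction energy that comes to -8.2 kcal/mol between the minima at the two ends of the path, in electronic energy at ωB97M-V/def2-TZVP//B3LYP-D3(BJ)/def2-SVP in the gas phase. The calculation also gives a reaction energy that comes to -5.6 kcal/mol between the minima at the two ends of the path, in electronic energy at B3LYP-D3(BJ)/def2-SVP in the gas phase.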